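Start at the reactant end of the path, where every bond is still as drawn in the two starting molecules: the sulfide `C[S:9]Cc1ccccc1` and the peracid `FC(F)(F)[C:4](=[O:7])[O:3][OH:8]`. The other end holds `C[S@:9](Cc1ccccc1)=[O:8]` and `FC(F)(F)[C:4]([OH:7])=[O:3]`. As drawn, from left to right, this step is an oxidation of a sulfide or thiophene at sulfur by a peracid.

Going through the reactant atoms one at a time, for my own later use. S9 is the sulfur of the sulfide. It has two single bonds, one to a methyl group and one to a benzyl group, whose methylene carbon carries the phenyl group. As drawn, S9 bears no oxygen and no hydrogen.

On the peracid side the chain runs C4, O3, O8, H8. O8 is the end oxygen, with single bonds to O3 and to H8, and it carries no other group. O3 stands between O8 and C4. C4 is the carbonyl carbon: a double bond to O7, a single bond to O3, and a single bond to the carbon of the trifluoromethyl group, which carries three fluorines. So the trifluoromethyl group stands directly on C4, next to the two oxygens there.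

Now across to the products. O8 ends up on S9: S9-O8 forms, and the product draws it as a double bond. S9 keeps its methyl group and its benzyl group, and the product is drawn with a defined configuration at S9. O8 brings nothing else along: O8-O3 breaks and O8-H8 breaks. H8 moves to the carbonyl oxygen: H8-O7 forms, and O7 becomes the hydroxyl oxygen of trifluoroacetic acid. In the same step C4-O7 drops to a single bond and O3-C4 rises to a double bond. The two oxygens on C4 have traded places: O3 is now the carbonyl oxygen.

Oxygen tally: the peracid starts with three, O7, O3 and O8. The acid keeps O7 and O3, and the sulfur takes O8. No formal charge is drawn on any of the four molecules.

Bond count: two bonds form, S9-O8 and H8-O7; two break, O8-H8 and O8-O3; two change order, both at C4. The methyl, benzyl and trifluoromethyl groups come through as drawn, with none of their own bonds changing.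

Counted from the complex of the two partners, the energies are electronic, at B3LYP-D3(BJ)/def2-SVP in the gas phase; how far a bond has come is measured by the share made of its change in Wiberg bond order from end to end of the path. 8.1 kcal/mol up to the saddle point, -49.9 kcal/mol from end to end of the path. The saddle point in numbers: S9-O8 2.30 Å (bond order 0.35), H8-O7 1.86 Å (bond order 0.08), O8-H8 0.99 Å (bond order 0.78) and O8-O3 1.72 Å (bond order 0.60). The 78 steps of its class, computed alike, have a median of 26% for how far the four forming and breaking bonds have come at the saddle point, and eight of ten lie between 21% and 32%; here it is 17% on the mean: this step lies under the lower end of that span. These steps split at their median reaction energy, -41.9 kcal/mol: the more downhill half has its saddle points at a median of 24%, the other half at 28%: in this class the bonds have come less far at the saddle points of the more downhill steps; this step is of the more downhill half. Three classes computed alike, in the order of their median reaction energies, each with that median and with the median of how far the bonds have come at its saddle points: this step's class, 78 steps: -41.9 kcal/mol, 26%; a [2+2] cycloaddition of two ketenes to a cyclobutane-1,3-dione, 68 steps: -27.8 kcal/mol, 39%; an electrocyclic ring opening of a cyclobutene, 210 steps: -9.5 kcal/mol, 45%. A next step of this step's class has 6 points to allow for around the class's median: eight of ten or more of its steps keep within that; less far the more downhill that next step is. A basis as small as def2-SVP describes oxidised sulfur poorly. With the geometries unchanged, a better level, ωB97M-V/def2-TZVP, gives this step a reaction energy of -59.2 kcal/mol. At ωB97M-V/def2-TZVP the median reaction energy for this step's class would be about -52 kcal/mol in place of -41.9 kcal/mol.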